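`C=[C:8]1[C-:4](O)[C:2](C)(C)[N@H+:9]1N`

The bonds at issue, N9-C2 and C4-C2, stand in the labelled reaction `C=[C:8]1[C-:4](O)[C:2](C)(C)[N@H+:9]1N>>C=[C:8]([C:4](O)=[C:2](C)C)[NH:9]N`. This step is classed by the bonds that change in it: a carbon-nitrogen bond breaks and a carbon-carbon single bond becomes a double bond; the other members are steps that start from one molecule, taken from a public data set and computed anew, that share this pattern. For the class it counts which bonds change and which of them share an atom, nothing else in the molecule; no member has more than 10 non-hydrogen atoms.

The reactant is built on a four-membered ring of C8, C4, C2 and N9, taken in that order round the ring. C8 stands between C4 and N9 and carries a methylene group through an exocyclic double bond. C4 carries a hydroxyl group and the formal negative charge, and no hydrogen is drawn on it. C2 stands between C4 and N9 and carries two methyl groups, which leaves it with no hydrogen either. N9 carries one hydrogen, an amino group and the formal positive charge, and it is drawn as a stereocentre. The two formal charges balance, and the molecule is neutral overall. In the step N9-C2 breaks and the ring opens, and C4-C2 rises to a double bond. The product is an open chain with no formal charge on any atom. Its new double bond joins C4, which bears the hydroxyl group, to C2, which bears the two methyl groups, and N9 is now a neutral nitrogen bearing one hydrogen and the amino group.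

On geometries from B3LYP-D3(BJ)/def2-SVP throughout: electronic energies in the gas phase, with barriers from the minimum at the reactant end of the path. At B3LYP-D3(BJ)/def2-SVP this step's barrier is 7.5 kcal/mol, at ωB97M-V/def2-TZVP 10.3 kcal/mol: a move by +2.8 kcal/mol. The class's own record, 87 steps computed alike: a median move of +2.2 kcal/mol, eight of ten from +0.6 kcal/mol to +4.3 kcal/mol: this step lies inside that span. What carries over to a next step computed alike is the barrier at B3LYP-D3(BJ)/def2-SVP plus the class's median, with an allowance of 2.1 kcal/mol, as an estimate of the barrier at ωB97M-V/def2-TZVP: it held in eight of ten or more of these steps. With nothing added this step's barriers at B3LYP-D3(BJ)/def2-SVP and at ωB97M-V/def2-TZVP lie 2.8 kcal/mol apart; the sum with the median, 9.7 kcal/mol, is 0.6 kcal/mol off, within the allowance. This step is itself among the 87 steps counted.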